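`C[N+:4](=[CH2:7])[N-:3]C(=O)C(F)(F)F.CC[C:9]#[CH:6]`

You have two new bonds to make here, C7-C9 and N3-C6, and two multiple bonds to give up, C7-N4 and C9-C6: `C[N+:4](=[CH2:7])[N-:3]C(=O)C(F)(F)F.CC[C:9]#[CH:6]>>CC[C:9]1=[CH:6][N:3](C(=O)C(F)(F)F)[N:4](C)[CH2:7]1`. The step drawn here, read from left to right, is a 1,3-dipolar cycloaddition of an azomethine imine to an alkyne. What stands on the left? One reactant is `C[N+:4](=[CH2:7])[N-:3]C(=O)C(F)(F)F`, and its reacting unit is the chain C7, N4, N3. C7 is a methylene end, double-bonded to N4. N4 bears a formal positive charge and a methyl group. N3 bears a formal negative charge and a trifluoroacetyl group. The other reactant, `CC[C:9]#[CH:6]`, is a terminal alkyne: C6 bears the terminal hydrogen, C9 bears the ethyl group, and a triple bond joins the two. And on the right? The product, `CC[C:9]1=[CH:6][N:3](C(=O)C(F)(F)F)[N:4](C)[CH2:7]1`, is a five-membered ring of C7, C9, C6, N3 and N4. The methylene carbon C7 is bonded to C9, the carbon with the ethyl group, and N3 is bonded to C6, the carbon with the hydrogen. What is gone? C7-N4 drops to a single bond, and C9-C6 is the ring's double bond in place of a triple bond. The formal charges on N3 and N4 are gone too: both nitrogens are neutral in the product. By reaction energy is meant the difference between the separate, relaxed molecules of the two sides; both levels are run on one set of geometries, from B3LYP-D3(BJ)/def2-SVP; the comparison is of electronic energies in the gas phase. This step's reaction energy is -60.6 kcal/mol at B3LYP-D3(BJ)/def2-SVP and -52.0 kcal/mol at B3LYP-D3(BJ)/def2-TZVP, a shift of +8.6 kcal/mol. Over 448 counted steps of this class, the median shift is +9.2 kcal/mol and eight of ten fall between +8.2 kcal/mol and +10.2 kcal/mol; this step is among those counted and lies inside that span. As to a further step of the class, add 9.2 kcal/mol to the value at B3LYP-D3(BJ)/def2-SVP, and the result estimates that step's reaction energy at B3LYP-D3(BJ)/def2-TZVP, usually to within 1.0 kcal/mol, as far as that span reaches from the median; that margin is on the change of level alone. For this step the rule yields -60.6 kcal/mol plus 9.2 kcal/mol, that is -51.4 kcal/mol, against -52.0 kcal/mol at B3LYP-D3(BJ)/def2-TZVP, 0.6 kcal/mol away, inside the margin; if the 9.2 kcal/mol is left out, the gap comes to 8.6 kcal/mol.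

How often such an estimate holds was counted on some computed cases of the class; for further cases it may hold less often.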